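Read from left to right, the drawn reaction `COC(=O)[C:5](C#N)=[N+:2]=[N-:6].Cl[C:8]#[CH:7]>>COC(=O)[C@:5]1(C#N)[N:2]=[N:6][CH:7]=[C:8]1Cl` places its groups directly at the reacting atoms. In the diazo compound `COC(=O)[C:5](C#N)=[N+:2]=[N-:6]`, C5 carries a methyl ester group and a cyano group, and its third neighbour is N2. The carbonyl carbon of the ester and the carbon of the cyano group are each bonded directly to C5, so both groups stand on the reacting carbon itself. N2 bears a formal positive charge and N6 a formal negative charge. N2 is bonded to C5 and N6, and N6, the terminal atom, carries no substituent. In the alkyne `Cl[C:8]#[CH:7]`, the triple bond joins C8, which bears a chlorine atom, to C7, which bears a hydrogen atom. The chlorine atom therefore sits on one alkyne carbon and next to the other. As drawn, from left to right, this step is a 1,3-dipolar cycloaddition of a diazo compound to an alkyne.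

The product is `COC(=O)[C@:5]1(C#N)[N:2]=[N:6][CH:7]=[C:8]1Cl`, and two new bonds join the two molecules in it. C5-C8 forms between the carbon bearing the ester and cyano groups and the carbon bearing the chlorine atom. N6-C7 forms between the terminal nitrogen and the carbon bearing the hydrogen atom. C5-N2 drops to a single bond. C8-C7 drops to a double bond. N2 and N6 are drawn doubly bonded on both sides of the arrow, and the product carries no formal charges. The ester group, the cyano group, the chlorine atom and the hydrogen atom all stay on the carbons that bore them. C5 now has four different neighbours: the ester carbon, the cyano carbon, N2 and C8. C8 is bonded to the chlorine atom, to C5 and to C7, and C7 is bonded to the hydrogen atom, to C8 and to N6. Counting around the product from C5 through N2, N6, C7 and C8 and back to C5 gives a ring of five atoms, in which C5 is the one ring atom without a double bond. At the saddle point, the reacting atoms C5, N2, N6, C7 and C8 form a ring of five atoms.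

At B3LYP-D3(BJ)/def2-SVP in the gas phase: electronic energies, counted from the complex of the two partners; a bond's progress is the share made of its change in Wiberg bond order between the path's two ends. The step has a barrier of 22.9 kcal/mol and a reaction energy of -37.3 kcal/mol. At the saddle point C5-C8 measures 2.31 Å (bond order 0.26) and N6-C7 measures 2.14 Å (bond order 0.33). At the saddle point the two forming bonds have come 28% of their way on the mean; its class, 233 steps computed alike, has a median of 27%, with eight of ten from 23% to 30%: this step lies inside that span. Of these steps the half with a reaction energy of -44.0 kcal/mol or under has its saddle points at a median of 25%, the other half at 28%: in this class the bonds have come less far at the saddle points of the more downhill steps; this step is of the less downhill half. Three classes, computed alike and ordered by their median reaction energies, each with that median and, behind it, the median of how far the bonds have come at its saddle points: this step's own class, 233 steps: -44.0 kcal/mol, 27%; 90 steps of the kind a [3,3]-sigmatropic rearrangement of an allylic imidate to an amide (the Overman type): -19.1 kcal/mol, 45%; 32 steps of the kind a [2+2] cycloreversion of a cyclobutanone to a ketene and an alkene: +22.7 kcal/mol, 52%. In this step's class the bonds have come within 4 points of the class's median in eight of ten or more of the steps: so much to allow for on a next step of the class; less far the more downhill that next step is.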